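How high is the barrier of the step `[CH:2]#[N+:7][O-:1].COC(=O)[C:8]1=[CH:5]C(=O)C=CC1=O>>COC(=O)[C@:8]12C(=O)C=CC(=O)[C@H:5]1[O:1][N:7]=[CH:2]2`, and how does its value change with the level of theory?

On the right-hand partner, C8 carries the ester group and a ring carbonyl carbon, and it is double-bonded to C5. C5 carries one hydrogen and the other ring carbonyl carbon next to it. On the left-hand partner, C2 carries one hydrogen and is triple-bonded to N7, and N7 bears O1. C2-C8 and O1-C5 are the two new bonds, C8-C5 drops to a single bond, and C2-N7 drops to a double bond. The product has a five-membered ring made of C2, N7, O1, C5 and C8.

As drawn, from left to right, this step is a 1,3-dipolar cycloaddition of a nitrile oxide to an alkene.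

The forecaster reasoned that the two ring carbonyls and the ester made the double bond strongly electron-poor. It argued that the small dipole should therefore react readily with this partner. The forecaster thought that the ester at the new quaternary carbon would add somewhat to the barrier. The forecaster expected the reaction to release energy because two pi bonds were traded for two sigma bonds in a high-energy dipole. It reasoned that the quaternary carbon and the fused ring would give back part of that gain.

Turning to the energies, unless something else is named, an energy here is an electronic energy at ωB97M-V/def2-TZVP on geometries from B3LYP-D3(BJ)/def2-SVP in the gas phase and a barrier is counted from the separated molecules. The calculation gives a barrier of 10.2 kcal/mol in electronic energy above the separated molecules at ωB97M-V/def2-TZVP//B3LYP-D3(BJ)/def2-SVP in the gas phase. As to the height of the climb, the blind forecast of 11.0 kcal/mol for the barrier in electronic energy above the separated molecules at ωB97M-V/def2-TZVP//B3LYP-D3(BJ)/def2-SVP in the gas phase came out 0.8 kcal/mol too high, which counts as a hit.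

Level after level on the same structures (the saddle point and the minima on both sides, from B3LYP-D3(BJ)/def2-SVP), the barrier in electronic energy above the separated molecules in the gas phase reads 5.8 kcal/mol at B3LYP-D3(BJ)/def2-SVP, 4.3 kcal/mol at B3LYP-D3(BJ)/6-31G(d), 11.1 kcal/mol at ωB97X-D/6-311+G(d,p), 13.2 kcal/mol at ωB97X-D/def2-TZVP and 10.2 kcal/mol at ωB97M-V/def2-TZVP. Staying with the functional of the geometry, set against B3LYP-D3(BJ)/def2-SVP, B3LYP-D3(BJ)/6-31G(d)//B3LYP-D3(BJ)/def2-SVP lowers the barrier, counted from the separated molecules, by 1.5 kcal/mol; both barriers are in electronic energy in the gas phase. Among the other functionals, set against B3LYP-D3(BJ)/def2-SVP, ωB97X-D/6-311+G(d,p)//B3LYP-D3(BJ)/def2-SVP raises the barrier, counted from the separated molecules, by 5.3 kcal/mol; both barriers are in electronic energy in the gas phase. Next in line, set against B3LYP-D3(BJ)/def2-SVP, ωB97X-D/def2-TZVP//B3LYP-D3(BJ)/def2-SVP raises the barrier, counted from the separated molecules, by 7.4 kcal/mol; both barriers are in electronic energy in the gas phase.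

Continuum solvent comes last, and here the barrier, counted from the separated molecules, rises by 1.5 kcal/mol on the way from the gas phase into a conductor-like polarizable continuum model of acetonitrile, at B3LYP-D3(BJ)/def2-SVP, in electronic energy. With the second model of that solvent, the barrier, counted from the separated molecules, rises by 1.2 kcal/mol on the way from the gas phase into the SMD (solvation model based on density) continuum model of acetonitrile, at B3LYP-D3(BJ)/def2-SVP, in electronic energy. For the other solvent, the barrier, counted from the separated molecules, moves by 0.8 kcal/mol on the way from the gas phase into a conductor-like polarizable continuum model of toluene, at B3LYP-D3(BJ)/def2-SVP, in electronic energy: the two values count as about the same. Under its second model, the barrier, counted from the separated molecules, rises by 1.4 kcal/mol on the way from the gas phase into the SMD (solvation model based on density) continuum model of toluene, at B3LYP-D3(BJ)/def2-SVP, in electronic energy.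

The path ends with a reaction energy of -35.8 kcal/mol in electronic energy between the minima at the two ends of the path at ωB97M-V/def2-TZVP//B3LYP-D3(BJ)/def2-SVP in the gas phase. The path also shows a reaction energy of -26.3 kcal/mol in electronic energy between the minima at the two ends of the path at B3LYP-D3(BJ)/def2-SVP in the gas phase. The step has a reaction energy of -42.2 kcal/mol in electronic energy between the separate, relaxed molecules of the two sides at ωB97M-V/def2-TZVP//B3LYP-D3(BJ)/def2-SVP in the gas phase. The blind forecast of -40.0 kcal/mol for the reaction energy in electronic energy between the separate, relaxed molecules of the two sides at ωB97M-V/def2-TZVP//B3LYP-D3(BJ)/def2-SVP in the gas phase came out 2.2 kcal/mol too high.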